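How high is the barrier of this step, and what exactly does that number mean?

Let us start with the drawing: `CO[c:1]1[cH:8][cH:4]c(=O)o[cH:6]1.CO[C:9]#[CH:5]>>CO[C:1]1=[CH:8][C@H:4]2C(=O)O[C@@H:6]1[C:9](OC)=[CH:5]2`. In the six-membered ring of `CO[c:1]1[cH:8][cH:4]c(=O)o[cH:6]1`, a methoxy group sits on C1, and C1 is bonded to both C6 and C8. C6 also carries the ring oxygen, and C4 is bonded to the carbonyl carbon of the lactone. In `[CH:5]#[C:9]OC`, a second methoxy group sits on C9, while C5 is the terminal carbon and bears a hydrogen. Two bonds form, C4-C5 and C6-C9, and no bond breaks. The triple bond C5-C9 becomes a double bond, and C8-C1 rises to a double bond. C4 and C6 end up as the two ends of the lactone bridge in `COC1=C[C@H]2C=C(OC)[C@@H]1OC2=O`.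

The step drawn here, read from left to right, is a Diels-Alder reaction of a 2-pyrone with an alkyne.

Here is what a forecaster expected from the structures alone. The lactone should make the ring an electron-poor diene, and the methoxy group on C1 should partly offset this. The forecaster reasoned that the methoxy group on C9 would push electrons toward C5. It judged that joining C5 to C4 should lower the barrier somewhat. The forecaster thought that a sluggish alkyne and the lost delocalization of the ring would work against that help. For the reaction energy, the forecaster argued that trading two pi bonds for two sigma bonds should pay strongly. It reasoned that the lost stabilization of the ring would eat into that gain. It expected a clearly exothermic but undramatic result.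

Now we can turn to the calculation. Unless something else is named, an energy here is an electronic energy at ωB97M-V/def2-TZVP on geometries from B3LYP-D3(BJ)/def2-SVP in the gas phase, and a barrier is counted from the separated molecules. On that footing the calculation arrives at a barrier of 20.1 kcal/mol in electronic energy above the separated molecules at ωB97M-V/def2-TZVP//B3LYP-D3(BJ)/def2-SVP in the gas phase. The blind forecast of 27.0 kcal/mol for the barrier in electronic energy above the separated molecules at ωB97M-V/def2-TZVP//B3LYP-D3(BJ)/def2-SVP in the gas phase came out 6.9 kcal/mol too high.

Where does the count begin? The separated molecules give one starting point, and the complex of the two partners gives another. The second count comes to a barrier of 25.5 kcal/mol in electronic energy above the complex of the two partners at ωB97M-V/def2-TZVP//B3LYP-D3(BJ)/def2-SVP in the gas phase. Counted from the complex of the two partners the barrier in electronic energy at B3LYP-D3(BJ)/def2-SVP in the gas phase is 7.3 kcal/mol higher than counted from the separated molecules. Keep basis-set superposition in mind: with a double-zeta basis, partners that sit close use each other's basis functions, so the complex and the saddle point both come out a few kcal/mol too low relative to the separated molecules.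

Next comes the method, with the structures left untouched. With the saddle point and the minima on both sides kept as optimised at B3LYP-D3(BJ)/def2-SVP, the barrier in electronic energy above the separated molecules in the gas phase comes to 15.7 kcal/mol at B3LYP-D3(BJ)/def2-SVP, 14.7 kcal/mol at B3LYP-D3(BJ)/6-31G(d), 21.2 kcal/mol at ωB97X-D/6-311+G(d,p), 19.5 kcal/mol at ωB97X-D/def2-SVP and 20.1 kcal/mol at ωB97M-V/def2-TZVP. Each alternative can also be read as a shift. Set against B3LYP-D3(BJ)/def2-SVP, B3LYP-D3(BJ)/6-31G(d)//B3LYP-D3(BJ)/def2-SVP moves the barrier, counted from the separated molecules, by 1.0 kcal/mol, which counts as about the same, both in electronic energy in the gas phase. For the second alternative, set against B3LYP-D3(BJ)/def2-SVP, ωB97X-D/def2-SVP//B3LYP-D3(BJ)/def2-SVP raises the barrier, counted from the separated molecules, by 3.8 kcal/mol, both in electronic energy in the gas phase. For the third, set against B3LYP-D3(BJ)/def2-SVP, ωB97X-D/6-311+G(d,p)//B3LYP-D3(BJ)/def2-SVP raises the barrier, counted from the separated molecules, by 5.5 kcal/mol, both in electronic energy in the gas phase.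

Last, let us see where the step leads. The step has a -55.2 kcal/mol reaction energy in electronic energy between the separate, relaxed molecules of the two sides at ωB97M-V/def2-TZVP//B3LYP-D3(BJ)/def2-SVP in the gas phase. The blind forecast of -22.0 kcal/mol for the reaction energy in electronic energy between the separate, relaxed molecules of the two sides at ωB97M-V/def2-TZVP//B3LYP-D3(BJ)/def2-SVP in the gas phase came out 33.2 kcal/mol too high. The path has a -44.6 kcal/mol reaction energy in electronic energy between the minima at the two ends of the path at ωB97M-V/def2-TZVP//B3LYP-D3(BJ)/def2-SVP in the gas phase. The same path also has a -39.8 kcal/mol reaction energy in electronic energy between the minima at the two ends of the path at B3LYP-D3(BJ)/def2-SVP in the gas phase.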